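`Br[c:2]1[cH:4][cH:7]o[cH:6]1.c1coc([CH:3]=[O:9])n1`

In the furan ring of the first reactant, bromine sits on C2, and C2 is bonded to C6, one of the two ring carbons next to the ring oxygen. The other such carbon, C7, carries hydrogen and is bonded to C4. The second reactant is an aldehyde: its carbon C3 stands on an oxazole ring and its oxygen is O9. The reaction as drawn is `Br[c:2]1[cH:4][cH:7]o[cH:6]1.c1coc([CH:3]=[O:9])n1>>Br[C:2]1=[CH:4][C@H:7]2O[C@@H:6]1[C@H:3](c1ncco1)[O:9]2`. The step drawn here, read from left to right, is a hetero-Diels-Alder reaction of a diene with a heterodienophile. Two new bonds form, C6-C3 and C7-O9. C2-C4 rises to a double bond, C6-C2 drops to a single bond, C4-C7 drops to a single bond and C3-O9 drops to a single bond.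

The forecaster reasoned that the furan would have to give up its ring stabilization, so the driving force should be small. It also reasoned that the new C7-O9 bond would be not much stronger than the carbon-oxygen pi bond lost. The forecaster concluded that the reaction should be close to thermoneutral and very slightly downhill. For the climb, the forecaster reasoned that the oxazole ring would help by drawing electron density from C3. It thought that bromine would slightly deactivate the furan. Without a Lewis acid the barrier should be high.

For the energies, here the level is ωB97M-V/def2-TZVP//B3LYP-D3(BJ)/def2-SVP in the gas phase, energies are told in electronic energy and a barrier is measured from the separated molecules, save where something else is named. The calculation gives a barrier that comes to 21.2 kcal/mol in electronic energy above the separated molecules at ωB97M-V/def2-TZVP//B3LYP-D3(BJ)/def2-SVP in the gas phase. The blind forecast of 30.0 kcal/mol for the barrier in electronic energy above the separated molecules at ωB97M-V/def2-TZVP//B3LYP-D3(BJ)/def2-SVP in the gas phase proved 8.8 kcal/mol too high.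

The separated molecules are one starting point, and the complex of the two partners is another. Taken from that complex, the same saddle point has a barrier that comes to 26.3 kcal/mol in electronic energy above the complex of the two partners at ωB97M-V/def2-TZVP//B3LYP-D3(BJ)/def2-SVP in the gas phase. How far apart do the two zeros lie? Counted from the complex of the two partners the barrier in electronic energy at B3LYP-D3(BJ)/def2-SVP in the gas phase is 6.6 kcal/mol higher than counted from the separated molecules. Keep basis-set superposition in mind: with a double-zeta basis, partners that sit close use each other's basis functions, so the complex and the saddle point both come out a few kcal/mol too low relative to the separated molecules.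

Now the level of theory. One set of structures, the saddle point and the minima on both sides as optimised at B3LYP-D3(BJ)/def2-SVP, gives a barrier in electronic energy above the separated molecules in the gas phase of 21.3 kcal/mol at B3LYP-D3(BJ)/def2-SVP, 26.9 kcal/mol at B3LYP/6-31G(d), 22.5 kcal/mol at M06-2X/def2-TZVP, 18.9 kcal/mol at PBE0-D3(BJ)/def2-TZVP and 21.2 kcal/mol at ωB97M-V/def2-TZVP. Each of the other levels can then be set against the level of the geometries. Set against B3LYP-D3(BJ)/def2-SVP, B3LYP/6-31G(d)//B3LYP-D3(BJ)/def2-SVP raises the barrier, counted from the separated molecules, by 5.6 kcal/mol; both barriers are in electronic energy in the gas phase. In the same comparison, set against B3LYP-D3(BJ)/def2-SVP, M06-2X/def2-TZVP//B3LYP-D3(BJ)/def2-SVP raises the barrier, counted from the separated molecules, by 1.2 kcal/mol; both barriers are in electronic energy in the gas phase. Likewise, set against B3LYP-D3(BJ)/def2-SVP, PBE0-D3(BJ)/def2-TZVP//B3LYP-D3(BJ)/def2-SVP lowers the barrier, counted from the separated molecules, by 2.4 kcal/mol; both barriers are in electronic energy in the gas phase.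

There remains the place where the step leads. The step has a reaction energy of -0.5 kcal/mol in electronic energy between the separate, relaxed molecules of the two sides at ωB97M-V/def2-TZVP//B3LYP-D3(BJ)/def2-SVP in the gas phase. The blind forecast of -3.0 kcal/mol for the reaction energy in electronic energy between the separate, relaxed molecules of the two sides at ωB97M-V/def2-TZVP//B3LYP-D3(BJ)/def2-SVP in the gas phase proved 2.5 kcal/mol too low. The calculation finds a reaction energy of 4.5 kcal/mol in electronic energy between the minima at the two ends of the path at ωB97M-V/def2-TZVP//B3LYP-D3(BJ)/def2-SVP in the gas phase. The path shows a reaction energy of 11.7 kcal/mol in electronic energy between the minima at the two ends of the path at B3LYP-D3(BJ)/def2-SVP in the gas phase.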